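Question: which bonds change in this step, between which named atoms, and where does its barrier stand within its class?

The groups at the reacting atoms can be read from `CCCc1ccc[n:3]c1.C[C:4](=[O:2])[O:1][OH:8]>>CCCc1ccc[n+:3]([O-:8])c1.C[C:4]([OH:2])=[O:1]`: N3 is the ring nitrogen of the pyridine, bears no substituent and has a ring carbon on either side, and the propyl group stands on the ring carbon next but one to N3. In peracetic acid, O8 carries H8 and is bonded to O1, O1 is bonded to C4, and C4 bears O2 as its carbonyl oxygen and a methyl group. The step drawn here, read from left to right, is an oxidation of a pyridine at nitrogen to its N-oxide by a peracid.

O8 leaves O1 and passes to N3: N3-O8 forms and O8-O1 breaks. H8 leaves O8 and passes to O2: O8-H8 breaks and H8-O2 forms. O1-C4 rises to a double bond and C4-O2 drops to a single bond. The pyridine product carries O8 on N3, with a formal positive charge on N3 and a formal negative charge on O8. The second product is acetic acid, in which C4 bears O1 as its carbonyl oxygen and O2 as the hydroxyl oxygen with H8.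

The geometries are those optimised in the gas phase, and a solvent model enters by single-point energies on them; barriers are heights above the separated molecules; the level is B3LYP-D3(BJ)/def2-SVP throughout, and the kind of energy is electronic. This step's barrier is 11.5 kcal/mol in the gas phase and 6.8 kcal/mol in a conductor-like polarizable continuum model of acetonitrile; that makes a shift of -4.7 kcal/mol. In the class as counted, 56 steps, eight of ten shifts lie from -5.3 kcal/mol to -3.6 kcal/mol, around a median of -4.6 kcal/mol; this step belongs to those counted and lies within that span. For a further step that belongs to this class, to get the barrier in the conductor-like model of acetonitrile, take 4.6 kcal/mol off the one in the gas phase; the margin that goes with the estimate is 1.0 kcal/mol, the span's greatest distance from the median; what the margin covers is the shift's spread among the counted steps, not a model's error. On the present step 11.5 kcal/mol less 4.6 kcal/mol comes out at 6.9 kcal/mol; in the conductor-like model of acetonitrile the calculation finds 6.8 kcal/mol; the two lie 0.1 kcal/mol apart, inside the margin; the barrier in the gas phase, left as it is, lies 4.7 kcal/mol from the value computed in the conductor-like model of acetonitrile.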